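`CC[S@@:6]([CH2:8][CH3:9])=[N:1]S(=O)(=O)c1ccccc1Cl`

What sits at the reacting atoms of this sulfilimine? Sulfur S6 carries two ethyl groups and is drawn with a double bond to N1. N1 bears a sulfonyl group, and the benzene ring on that group has a chlorine on the carbon next to the one joined to the sulfonyl sulfur.

The reaction as drawn is `CC[S@@:6]([CH2:8][CH3:9])=[N:1]S(=O)(=O)c1ccccc1Cl>>[CH2:9]=[CH2:8].CC[S:6][NH:1]S(=O)(=O)c1ccccc1Cl`.

As drawn, from left to right, this step is a syn elimination of a sulfilimine over five centres, the nitrogen taking the beta hydrogen, giving an alkene and a sulfenamide.

Which atoms of the reactant take part? Only one of the two ethyl groups carries labels. C8 is its methylene carbon, bound to S6, and C9 is its methyl carbon, bound to C8. H9 is one of the hydrogens on C9.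

Which bonds change? The H9-C9 bond breaks, H9 passes to N1, and the H9-N1 bond forms. The C8-S6 bond breaks in the same step. C9-C8 rises to a double bond. The link between sulfur and nitrogen is drawn double in the reactant and single in the product that holds both atoms.

What comes out? C8 and C9 leave as ethene, `[CH2:9]=[CH2:8]`, two methylene ends joined by a double bond. The sulfenamide `CC[S:6][NH:1]S(=O)(=O)c1ccccc1Cl` has S6 between an ethyl group and N1, and N1 now carries the former H9, S6 and the sulfonyl group.

A barrier is counted from the reactant at its lowest located minimum; the barriers told here are electronic energies, all at B3LYP-D3(BJ)/def2-SVP; the structures are the gas-phase ones throughout, and a solvent model is laid on them in single-point calculations.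

This step's barrier is 23.1 kcal/mol in the gas phase and 27.7 kcal/mol in a conductor-like polarizable continuum model of acetonitrile; the shift with the change of medium is +4.6 kcal/mol.

In the class as counted, 75 steps, the shift of the barrier has +3.2 kcal/mol as its median and +1.2 kcal/mol to +4.6 kcal/mol as the span of eight in ten; this step is one of the counted; it lies at the upper edge of that span.

With a further step of the class in view, the barrier in the conductor-like model of acetonitrile is estimated as the one in the gas phase plus 3.2 kcal/mol, the margin being 2.0 kcal/mol, the farthest that the span runs from its median; no error of a continuum model is in that margin, only the spread of the shift; more than half of the median shift is margin here (2.0 kcal/mol of 3.2 kcal/mol): the direction carries to a further step, the size much less so.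

With this step's own numbers the rule reads 23.1 kcal/mol plus 3.2 kcal/mol, or 26.3 kcal/mol; the barrier computed in the conductor-like model of acetonitrile is 27.7 kcal/mol, so that 1.4 kcal/mol lies between the two, inside the margin; without the 3.2 kcal/mol of the rule the gap is 4.6 kcal/mol. With the geometries unchanged, a better level, ωB97M-V/def2-TZVP, gives this step a gas-phase barrier of 34.6 kcal/mol.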